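`C#C[C:5](=[C:4](N)[NH2:3])[NH2:1]`

One bond has to be broken and none made: C4-C5 breaks, and the molecule falls into two fragments. In the reactant `C#C[C:5](=[C:4](N)[NH2:3])[NH2:1]` this is the central carbon-carbon double bond. C4 carries two amino groups, one of them with the nitrogen N3. C5 carries the amino nitrogen N1 and an ethynyl group. As C4-C5 is lost, each carbon keeps its own substituents. C4 goes into `N[C-:4]=[NH2+:3]` and C5 into `C#C[C-:5]=[NH2+:1]`. In both fragments the carbon is drawn with a negative formal charge and its labelled nitrogen with a positive one. C4-N3 rises to a double bond, and C5-N1 rises to a double bond in the same step. The whole change is `C#C[C:5](=[C:4](N)[NH2:3])[NH2:1]>>N[C-:4]=[NH2+:3].C#C[C-:5]=[NH2+:1]`.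

Two questions are open. How high is the barrier for cleaving a double bond between two carbon atoms in a single step? And by how much does that number move when the saddle point and the minima on both sides are kept as they were optimised and only the level of the energy is changed? A convention comes before any energy: unless something else is named, an energy here is an electronic energy at B3LYP-D3(BJ)/def2-SVP in the gas phase, and a barrier is counted from the minimum at the reactant end of the path.

At the level of the geometries themselves, the cleavage has a barrier of 109.4 kcal/mol in electronic energy above the minimum at the reactant end of the path at B3LYP-D3(BJ)/def2-SVP in the gas phase. The fragments at the far end of the path give a reaction energy of 68.3 kcal/mol in electronic energy between the minima at the two ends of the path at B3LYP-D3(BJ)/def2-SVP in the gas phase.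

The next level keeps the basis set and leaves out the dispersion term. Single points there yield a barrier of 109.5 kcal/mol in electronic energy above the minimum at the reactant end of the path at B3LYP/def2-SVP//B3LYP-D3(BJ)/def2-SVP in the gas phase, along with a reaction energy of 66.5 kcal/mol in electronic energy between the minima at the two ends of the path at B3LYP/def2-SVP//B3LYP-D3(BJ)/def2-SVP in the gas phase. As for the shift, going from B3LYP-D3(BJ)/def2-SVP to B3LYP/def2-SVP//B3LYP-D3(BJ)/def2-SVP, in electronic energy in the gas phase, moves the barrier, counted from the minimum at the reactant end of the path, by 0.1 kcal/mol, which counts as about the same.

The remaining level differs in both its parts. Here the calculation finds a barrier of 117.1 kcal/mol in electronic energy above the minimum at the reactant end of the path at M06-2X/def2-TZVP//B3LYP-D3(BJ)/def2-SVP in the gas phase, and the fragments come out with a reaction energy of 69.2 kcal/mol in electronic energy between the minima at the two ends of the path at M06-2X/def2-TZVP//B3LYP-D3(BJ)/def2-SVP in the gas phase. Set against the level of the geometries, going from B3LYP-D3(BJ)/def2-SVP to M06-2X/def2-TZVP//B3LYP-D3(BJ)/def2-SVP, in electronic energy in the gas phase, raises the barrier, counted from the minimum at the reactant end of the path, by 7.7 kcal/mol.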